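`C[C:8](=[CH2:4])[CH2:3][N+:7](C)(C)[O-:1]>>C[C:8]([CH2:4][O:1][N:7](C)C)=[CH2:3]`

`CCC(=O)[C:8](=[CH2:4])[CH2:3][N+:7](C)(C)[O-:1]>>CCC(=O)[C:8]([CH2:4][O:1][N:7](C)C)=[CH2:3]`

Read from left to right, both reactions drawn here are of one class: each is a [2,3]-Meisenheimer rearrangement of an allylic amine oxide.

One group separates the two starting materials: the methyl member has a methyl group on C8, and the propanoyl member has a propanoyl group there, a ketone carbonyl bonded to C8 and carrying an ethyl group. The rest of the two drawings is identical. Each starting material is built on an allyl unit of three carbons, C3, C8 and C4, with a terminal methylene at C4 joined to C8 by a double bond. C3 is a methylene bonded to N7. N7 carries two methyl groups and the oxygen O1, with a formal plus charge on N7 and a formal minus charge on O1. In both reactions, C4-O1 forms and C3-N7 breaks. C8-C3 rises to a double bond, and C4-C8 drops to a single bond. The changed group therefore sits on the middle atom of the allyl unit, next to C3 and C4, the two carbons that lose or gain a bond to a heteroatom. Each product is a neutral open chain: O1 links C4 to N7, N7 keeps its two methyl groups, and C3 is now a terminal methylene on C8.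

The barriers are given at B3LYP-D3(BJ)/def2-SVP, in the gas phase, all of them; no lower barrier is named where the two lie within 1.0 kcal/mol; the geometries come from B3LYP-D3(BJ)/def2-SVP for both kinds of energy, the harmonic frequencies from the same level; the two barriers have the same kind of zero: the reactant at its lowest located minimum; for the free energies every molecule counts as an ideal gas at 1 atm and 298.15 K.

The methyl member comes to a barrier of 14.6 kcal/mol in electronic energy, the propanoyl member to one of 10.0 kcal/mol; between the two lies a gap of 4.6 kcal/mol, the propanoyl member being the lower.

The barriers in free energy are 12.4 kcal/mol for the methyl member and 9.6 kcal/mol for the propanoyl member; the propanoyl member's is the lower by 2.8 kcal/mol.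

Going from electronic energy to free energy, the barrier of the methyl member moves by -2.2 kcal/mol, that of the propanoyl member by -0.4 kcal/mol: the gap (the propanoyl member's barrier less the methyl member's) goes from -4.6 kcal/mol to -2.8 kcal/mol and so moves by 1.8 kcal/mol.

For the 196 pairs counted in this class, which 103 reactions make up, by size, the median move is 1.2 kcal/mol for a barrier and 0.6 kcal/mol for a gap, and eight gaps of ten move by 1.0 kcal/mol or less; where the gap is called in electronic energy, in 110 pairs, the order holds in free energy in 94, turns in none and is too close to call in 16; this pair is one of those counted.

Should a further pair of this class come up, the gap in free energy is estimated as the gap in electronic energy, plus or minus 1.0 kcal/mol in eight cases of ten; the barriers themselves move at least twice as far: 1.2 kcal/mol in the median against 0.6 kcal/mol; how true the harmonic treatment is lies outside these numbers.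

This pair's gap moves by 1.8 kcal/mol, beyond the allowance of 1.0 kcal/mol; the order of the two holds, with the propanoyl member the lower in electronic energy as in free energy.

How often such an estimate holds was counted on some computed cases of the class; for further cases it may hold less often.

B3LYP-D3(BJ)/def2-SVP puts the electronic barriers too low: on the same geometries ωB97M-V/def2-TZVP gives 25.0 kcal/mol for the methyl member and 17.3 kcal/mol for the propanoyl member.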